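Note to self, on `COc1ccc([C:5]2=[CH:8][C:6](=O)[C@H:4]2C#N)cc1>>COc1ccc(/[C:5]([CH:8]=[C:6]=O)=[CH:4]\C#N)cc1`: four bonds change here. C6-C4 breaks. C6-C8 rises to a double bond, C5-C4 rises to a double bond as well, and C8-C5 drops to a single bond.

Reading the left side: a four-membered ring of C4, C5, C8 and C6. C5 carries the methoxyphenyl group, C4 carries the cyano group and a hydrogen, and C6 carries the carbonyl oxygen. Reading the right side: the ring is gone, C8 and C6 now sit in a ketene unit with the oxygen still on C6, and C4 keeps its cyano group at the end of a new alkene.

As drawn, from left to right, this step is an electrocyclic ring opening of a cyclobutenone to a vinylketene.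

Two things are open. How high is the saddle point that connects these two structures, and how far does that number differ from level to level? And how much energy separates the ring from the open chain at each level?

The saddle point and the minima on both sides were optimised at B3LYP-D3(BJ)/def2-SVP, and each other level below is a single point on those geometries. Ground rules for these notes: the level is B3LYP-D3(BJ)/def2-SVP in the gas phase and the energies are given in electronic energy, unless something else is named; a barrier is counted from the minimum at the reactant end of the path.

Barriers first. The geometry's own level gives a 17.5 kcal/mol barrier in electronic energy above the minimum at the reactant end of the path at B3LYP-D3(BJ)/def2-SVP in the gas phase. The first single-point level gives a 20.6 kcal/mol barrier in electronic energy above the minimum at the reactant end of the path at M06-2X/6-311+G(d,p)//B3LYP-D3(BJ)/def2-SVP in the gas phase. The second single-point level gives a 21.2 kcal/mol barrier in electronic energy above the minimum at the reactant end of the path at ωB97M-V/def2-TZVP//B3LYP-D3(BJ)/def2-SVP in the gas phase.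

Now the two ends of the path, in the same sequence. The calculation starts with a reaction energy of -2.4 kcal/mol in electronic energy between the minima at the two ends of the path at B3LYP-D3(BJ)/def2-SVP in the gas phase. Next comes a reaction energy of -2.2 kcal/mol in electronic energy between the minima at the two ends of the path at M06-2X/6-311+G(d,p)//B3LYP-D3(BJ)/def2-SVP in the gas phase. The remaining entry for the ring and the open chain is a reaction energy of -0.7 kcal/mol in electronic energy between the minima at the two ends of the path at ωB97M-V/def2-TZVP//B3LYP-D3(BJ)/def2-SVP in the gas phase.

Back to the saddle point, for the shifts against the geometry's own level. Going from B3LYP-D3(BJ)/def2-SVP to M06-2X/6-311+G(d,p)//B3LYP-D3(BJ)/def2-SVP, in electronic energy in the gas phase, raises the barrier, counted from the minimum at the reactant end of the path, by 3.1 kcal/mol. For the second single-point level, going from B3LYP-D3(BJ)/def2-SVP to ωB97M-V/def2-TZVP//B3LYP-D3(BJ)/def2-SVP, in electronic energy in the gas phase, raises the barrier, counted from the minimum at the reactant end of the path, by 3.7 kcal/mol.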